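How high is the barrier of this step, and which of its many quoted numbers do I take?

Let us start from the drawing: `FC(F)(F)O[C:6](=[CH2:5])[CH2:3][O:1][C:4]#[N:2]>>FC(F)(F)O[C:6]([CH2:5][N:2]=[C:4]=[O:1])=[CH2:3]`. The trifluoromethoxy group sits on C6, the central carbon, and C6 is bonded to the two methylene carbons C3 and C5. C3 carries the oxygen O1, O1 is bonded to C4, and C4 is triply bonded to N2. The step drawn here, read from left to right, is a [3,3]-sigmatropic rearrangement of an allylic cyanate or thiocyanate to an isocyanate or isothiocyanate. Reading the two ends, N2-C5 forms and O1-C3 breaks, while C4-O1 and C3-C6 each rise to a double bond and C6-C5 drops to a single bond. The reacting atoms form a ring of six atoms at the transition state.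

Before any number, take the view from the structures. The forecaster reasoned that a weak carbon-oxygen single bond and a triple bond to nitrogen would give way to two strong cumulated double bonds, and that this exchange should be favourable. The forecaster judged that the relocated alkene should leave the balance nearly neutral. The forecaster pictured a polar transition state, with the allyl part cationic and the cyanate part anion-like. The forecaster supposed that an oxygen on C6 could donate lone-pair density to that cationic allyl part (probably a mistake, since an allyl cation's lowest empty orbital has a node at the central carbon), but argued that the trifluoromethyl group would drain the oxygen and cancel the donation. It expected only a small net effect relative to an unsubstituted allyl cyanate.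

For numbers we need a convention. The setting, unless another is named: electronic energy, ωB97M-V/def2-TZVP//B3LYP-D3(BJ)/def2-SVP, the gas phase, with a barrier measured from the minimum at the reactant end of the path. The calculation gives a barrier of 22.4 kcal/mol at ωB97M-V/def2-TZVP//B3LYP-D3(BJ)/def2-SVP in the gas phase, in electronic energy, above the minimum at the reactant end of the path. The blind forecast of 24.0 kcal/mol for the barrier in electronic energy above the minimum at the reactant end of the path at ωB97M-V/def2-TZVP//B3LYP-D3(BJ)/def2-SVP in the gas phase was 1.6 kcal/mol too high, which counts as a hit.

That number is one reading of the saddle point, so let us move through the kinds of energy. Zero-point energy is the vibrational energy that a molecule keeps even at absolute zero. With that term included, the step has a barrier of 21.0 kcal/mol at ωB97M-V/def2-TZVP//B3LYP-D3(BJ)/def2-SVP in the gas phase, in electronic energy with zero-point energy, above the minimum at the reactant end of the path. Enthalpy brings a barrier of 20.6 kcal/mol at ωB97M-V/def2-TZVP//B3LYP-D3(BJ)/def2-SVP in the gas phase, in enthalpy, above the minimum at the reactant end of the path. Free energy gives a barrier of 21.8 kcal/mol at ωB97M-V/def2-TZVP//B3LYP-D3(BJ)/def2-SVP in the gas phase, in free energy (harmonic, 1 atm), above the minimum at the reactant end of the path. Changing how the low modes are treated gives a barrier of 21.4 kcal/mol at ωB97M-V/def2-TZVP//B3LYP-D3(BJ)/def2-SVP in the gas phase, in free energy (low modes after Grimme, 1 atm), above the minimum at the reactant end of the path. The standard state comes last, with a barrier of 21.4 kcal/mol at ωB97M-V/def2-TZVP//B3LYP-D3(BJ)/def2-SVP in the gas phase, in free energy (low modes after Grimme, 1 M), above the minimum at the reactant end of the path.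

Now hold the structures still and change the method. Level after level on the same structures (the saddle point and the minima on both sides, from B3LYP-D3(BJ)/def2-SVP), the barrier in electronic energy above the minimum at the reactant end of the path in the gas phase reads 18.2 kcal/mol at B3LYP-D3(BJ)/def2-SVP, 25.1 kcal/mol at M06-2X/6-311+G(d,p), 19.1 kcal/mol at PBE0-D3(BJ)/def2-TZVP, 22.6 kcal/mol at ωB97X-D/def2-TZVP and 22.4 kcal/mol at ωB97M-V/def2-TZVP.

The medium is the last thing to vary. For acetonitrile, the barrier, counted from the minimum at the reactant end of the path, falls by 1.3 kcal/mol on the way from the gas phase into the SMD (solvation model based on density) continuum model of acetonitrile, at B3LYP-D3(BJ)/def2-SVP, in electronic energy.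

The step ends at a reaction energy of -27.6 kcal/mol at ωB97M-V/def2-TZVP//B3LYP-D3(BJ)/def2-SVP in the gas phase, in electronic energy, between the minima at the two ends of the path. The blind forecast of -22.0 kcal/mol for the reaction energy in electronic energy between the minima at the two ends of the path at ωB97M-V/def2-TZVP//B3LYP-D3(BJ)/def2-SVP in the gas phase was 5.6 kcal/mol too high.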